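Which groups sit on the reacting atoms of `CC(=O)c1ccc([S@@:9](=O)[O:3][CH2:7][CH:4]=[CH2:2])cc1>>CC(=O)c1ccc([S@:9](=O)([CH2:2][CH:4]=[CH2:7])=[O:3])cc1`? On the left, S9 carries three groups: an aryl ring with an acetyl group para to S9, an unlabelled oxygen joined by a double bond, and O3 joined by a single bond. O3 links S9 to an allyl group. The methylene carbon C7 of that group bears O3 and is bonded to C4, which carries one hydrogen, and C4 is joined by a double bond to the terminal methylene carbon C2.

The step drawn here, read from left to right, is a [2,3] rearrangement of an allyl sulfinate to an allyl sulfone.

What stands on S9 on the right? There S9 carries four groups: the aryl ring, the unlabelled oxygen, O3 joined by a double bond, and C2. The allyl group is attached through the carbon that was its alkene end, and C7 is now the terminal methylene carbon of the alkene.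

Which bonds change between the two sides? C2-S9 forms and C7-O3 breaks. C2-C4 drops to a single bond, C4-C7 rises to a double bond, and O3-S9 rises to a double bond.

What do the reacting atoms form at the saddle point? There they form a ring of five atoms.

Each barrier stands above the reactant at its lowest located minimum; one level serves throughout, B3LYP-D3(BJ)/def2-SVP, and the energies are electronic; nothing was optimised in a solvent model: the gas-phase geometries are kept, and the energy in such a model is computed on them as they are.

This step's barrier is 33.3 kcal/mol in the gas phase and 32.1 kcal/mol in a conductor-like polarizable continuum model of toluene, and the shift is -1.2 kcal/mol.

Taking the 96 counted steps of the class together, the median shift of the barrier is -1.7 kcal/mol; eight of ten lie between -2.4 kcal/mol and -1.4 kcal/mol; this step, itself counted, lies above that span.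

Where a further step of this class comes in, the barrier in the gas phase less 1.7 kcal/mol serves as the estimate of the one in the conductor-like model of toluene; the margin that goes with the estimate is 0.7 kcal/mol, the farthest that the span runs from its median; the margin is as wide as the shift scatters in the class and says nothing of a model's accuracy.

This step's barrier by the rule is 33.3 kcal/mol less 1.7 kcal/mol, which is 31.6 kcal/mol; computed in the conductor-like model of toluene, the barrier is 32.1 kcal/mol, and that leaves 0.5 kcal/mol, inside the margin; had nothing been taken off, 1.2 kcal/mol would lie between the two; a step past the span's end nearer the median may still be inside the margin, which goes by the longer side.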